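`C[SiH:3](C)[CH2:5][CH:7]=[O:1]>>C[SiH:3](C)[O:1][CH:7]=[CH2:5]`

`C[SiH:3](C)[CH2:5][C:7](c1ccncc1)=[O:1]>>C[SiH:3](C)[O:1][C:7](c1ccncc1)=[CH2:5]`

The two reactions drawn here belong to one class: read from left to right, each is a 1,3-shift of a silyl group from carbon to oxygen.

One thing differs between the two drawings: the group on C7 is a hydrogen in the hydrogen member and a 4-pyridyl ring in the 4-pyridyl member. The hydrogen member starts from an aldehyde: C7 is the carbonyl carbon, double-bonded to O1, and its neighbour C5 is a methylene carbon carrying the dimethylsilyl group through Si3. The 4-pyridyl member starts from a ketone with the same silyl-bearing chain, and C7 holds the ring through the ring carbon para to the nitrogen. In both reactions Si3 keeps its two methyl groups and its own hydrogen. Also in both, Si3-O1 forms and Si3-C5 breaks. C5-C7 rises to a double bond and C7-O1 drops to a single bond. The changed group sits on C7, which is the middle atom of the C5, C7, O1 chain. C7 itself neither forms nor breaks a bond, and the group stands next to the two atoms, C5 and O1, where that happens. Each product is a silyl enol ether: C5 is a terminal methylene end on C7, and O1 links C7 to Si3. The 4-pyridyl member's product keeps its ring on C7.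

Gaps of 1.0 kcal/mol or less are left uncalled; the two barriers have the same kind of zero: the reactant at its lowest located minimum; the energies at both levels rest on the geometries optimised at B3LYP-D3(BJ)/def2-SVP; the kind of energy and the medium stay the same throughout: electronic energy, in the gas phase.

At M06-2X/def2-TZVP the barrier is 32.4 kcal/mol for the hydrogen member and 30.8 kcal/mol for the 4-pyridyl member: the 4-pyridyl member has the lower barrier, by 1.6 kcal/mol.

The hydrogen member's barrier stands at 31.8 kcal/mol and the 4-pyridyl member's at 30.4 kcal/mol at ωB97M-V/def2-TZVP: the two lie 1.4 kcal/mol apart, and the 4-pyridyl member has the lower barrier.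

The hydrogen member's barrier moves by -0.6 kcal/mol from M06-2X/def2-TZVP to ωB97M-V/def2-TZVP, the 4-pyridyl member's by -0.4 kcal/mol; taken as the 4-pyridyl member's barrier less the hydrogen member's, the gap is -1.6 kcal/mol at M06-2X/def2-TZVP and -1.4 kcal/mol at ωB97M-V/def2-TZVP, a move of 0.2 kcal/mol.

Over 196 counted pairs, made of 185 reactions of this class, a barrier's move has a median size of 0.6 kcal/mol, a gap's move one of 0.2 kcal/mol, and eight of ten gaps move by no more than 0.5 kcal/mol; 126 of the pairs have a gap that is called at M06-2X/def2-TZVP: at ωB97M-V/def2-TZVP the order is kept in 118 of these, turned round in none and too close to call in 8; this pair is one of those counted.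

As for a further pair of this class, the gap at M06-2X/def2-TZVP carries over to ωB97M-V/def2-TZVP as it is, within 0.5 kcal/mol in eight cases of ten; a single barrier is another matter: its median move, 0.6 kcal/mol, is at least twice the gap's, 0.2 kcal/mol; these numbers are on the change of level alone, not on how true either level is.

Worked on this pair: a move of 0.2 kcal/mol, within the allowance of 0.5 kcal/mol; the order of the two holds, with the 4-pyridyl member the lower at M06-2X/def2-TZVP as at ωB97M-V/def2-TZVP.

How often such an estimate holds was counted on some computed cases of the class; for further cases it may hold less often.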